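`C[O:4][c:1]1ccc[cH:5][c:10]1-[c:3]1[c:2]([C:6]#N)c(=O)[nH]c(-c2ccsc2)[cH:8]1`

This discussion opens with the groups beside the bond C10-C3 of the molecule below.

`C[O:4][c:1]1ccc[cH:5][c:10]1-[c:3]1[c:2]([C:6]#N)c(=O)[nH]c(-c2ccsc2)[cH:8]1`

Next to the axis, C2 bears a cyano group, C8 bears a hydrogen, C1 bears a methoxy group and C5 bears a hydrogen. The bond joins a benzene ring to a pyridone ring, in which a carbonyl carbon is bonded to C2, a ring nitrogen carrying hydrogen follows, and a thiophene ring sits on the carbon bonded to C8. The motion is the passage of two linked aromatic rings through one plane. Going through the plane brings C1 past C8 and C5 past C2. Every bond survives the motion, and the start and the end are drawn alike. The origin of the geometries and energies is a neural network potential named OrbMol v2.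

The forecaster took the molecule as a biaryl with one real substituent on each ring, far from locked. The passage in view seemed the gentler of the two possible ones, as each substituent slid past a hydrogen and not past the other substituent. At one contact the forecaster saw only the small oxygen O4 meeting H8, its methyl pointing away from the axis, and judged that meeting mildly attractive, with H8 sitting on an electron-poor ring. The other contact, the first atom of the slim cyano group against H5, looked costlier, and the forecaster pictured in-plane splaying of the angles at C2, C3 and C10. Flattening also promised to let the electron-rich anisole ring donate into the electron-poor cyano pyridone, offsetting part of that cost, while leaving the start cost any slight attraction between the methoxy oxygen and the cyano-bearing ring lying across it. All this led the forecaster to a moderate barrier, lower than for two methyl groups. At the minimum, the forecaster reasoned, ortho repulsion and residual conjugation balanced with the rings turned well away from each other.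

Attention now turns from the forecast to the calculation, taken point by point along the path. The twist about C10-C3 is about 55° at the start, 0° at the saddle point and about 55° at the end. The potential was fitted to ωB97M-V in def2-TZVPD. The two contacts the forecaster singled out can now be read as distances. At the saddle point, where C1 meets C8, O4···H8 is down to 1.92 Å. Where C5 passes C2, the nearest approach is H5···C6 at 2.06 Å. The bond itself and the angle at C3 complete the geometry. C10-C3 measures 1.50 Å at the saddle, against 1.48 Å at the start and 1.48 Å at the end. At the start the angle C10-C3-C8 is 119°, at the transition state 120°, at the end 119°. With the geometry in hand, the energies follow. Barriers count from the starting form, as gas-phase electronic energy, except where stated. The path crosses a saddle point 10.4 kcal/mol above the start in electronic energy, alongside a free energy barrier of 11.5 kcal/mol at 298 K (low modes treated after Grimme). The barrier is that of a single initial conformer. The forecaster's figure for the barrier can now be set against the calculation. The guess for the barrier in electronic energy, 6.8 kcal/mol, was 3.6 kcal/mol too low. The overall step comes next, between two forms that carry the same drawing. End minus start comes to 0.2 kcal/mol in electronic energy, and the two count as level. The free energy of the step at 298 K comes to 0.1 kcal/mol. The forecaster's other commitment concerned the geometry of the start. The guess for the twist at the start, 57°, lay about 2° too wide. One boundary of this account remains to be stated. The passage with C1 facing C2 was not computed.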